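Let us start with what is drawn on the board. On one side we have `C[C:6]#[N+:3][S-:8]`, with a methyl group on C6, N3 in the middle and S8 at the end. On the other side we have two partners, `C[C:1](C)=[CH:5]C=O` and `C[C:1](C)=[CH:5]OC(F)(F)F`. In both, C1 carries two methyl groups and the double bond runs from C1 to C5. C5 carries one hydrogen and the group we are changing: formyl in one member, trifluoromethoxy in the other. That group sits directly on an atom that gains a bond. The two new bonds we must draw are C6-C5 and S8-C1, and C5-C1 drops to a single bond while C6-N3 drops to a double bond.

What would a forecaster make of this from the structures alone? The forecaster reasoned that the difference must come from the group on C5. It mistook C6 for the nucleophilic end and S8 for the electrophilic end; in a nitrile sulfide the sulfur is the nucleophilic end and the carbon the electrophilic one. The forecaster argued that the formyl group would pull density out of the double bond and lower its accepting orbital. It mistakenly expected the largest coefficient of that orbital to sit on C5, where C6 attaches; the formyl group in fact puts the larger coefficient on the far carbon, C1. The forecaster judged that the fluorines of the trifluoromethoxy group would damp the donation from oxygen. That double bond should then be neither convincingly rich nor poor, and neither frontier interaction should be strong. The forecaster concluded that the formyl member would have the lower barrier, and it expected a gap of definite size between the two.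

The level is ωB97M-V/def2-TZVP//B3LYP-D3(BJ)/def2-SVP in the gas phase and the energies are given in electronic energy, unless something else is named; a barrier is counted from the separated molecules. On the direction of the effect, the blind forecast that the formyl member would have the lower barrier holds: the barrier in electronic energy above the separated molecules at ωB97M-V/def2-TZVP//B3LYP-D3(BJ)/def2-SVP in the gas phase for the formyl member, 6.1 kcal/mol, is lower than that for the trifluoromethoxy member, 12.7 kcal/mol. The blind forecast of 3.0 kcal/mol for the gap by which the formyl member would lie below the other, both barriers taken in electronic energy above the separated molecules at ωB97M-V/def2-TZVP//B3LYP-D3(BJ)/def2-SVP in the gas phase, came out 3.6 kcal/mol too small. The barrier in electronic energy above the separated molecules at ωB97M-V/def2-TZVP//B3LYP-D3(BJ)/def2-SVP in the gas phase of the trifluoromethoxy member lies 6.6 kcal/mol above that of the formyl member. For comparison, the barrier in electronic energy above the separated molecules at B3LYP-D3(BJ)/def2-SVP in the gas phase for the trifluoromethoxy member, 7.7 kcal/mol, is higher than that for the formyl member, 2.8 kcal/mol.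

Now we look at each transition state. By bond order is meant the Wiberg bond order in the IAO basis, by charge the IAO charge, at B3LYP-D3(BJ)/def2-SVP. In the calculation, the transition state is early in both members. The group stands on C5, and the question there is how long C6-C5 is in each member. Side by side, C6-C5 at the transition state of the trifluoromethoxy member, 2.19 Å, is shorter than that bond at the transition state of the formyl member, 2.27 Å. We then move to the sulfur end of the new ring, where S8-C1 at the transition state of the formyl member, 2.55 Å, is shorter than that bond at the transition state of the trifluoromethoxy member, 2.78 Å.

Let us stay with these structures and write the charges on the board, beginning at the atom that carries the group. Here the charge on C5 at the transition state of the trifluoromethoxy member, -0.03 e, is more positive than that at the transition state of the formyl member, -0.25 e. On the two atoms that come from `C[C:6]#[N+:3][S-:8]` and take up the new bonds, the charge on S8 at the transition state of the formyl member, 0.03 e, is more positive than that at the transition state of the trifluoromethoxy member, -0.02 e, and the charge on C6 at the transition state of the formyl member, 0.17 e, is more positive than that at the transition state of the trifluoromethoxy member, 0.14 e.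

Where does each step end? The reaction energy in electronic energy between the separate, relaxed molecules of the two sides at ωB97M-V/def2-TZVP//B3LYP-D3(BJ)/def2-SVP in the gas phase for the trifluoromethoxy member, -48.1 kcal/mol, is lower than that for the formyl member, -45.4 kcal/mol.

And how does the barrier go with the C6-C5 distance at the transition state?

In this pair the lower barrier in electronic energy above the separated molecules at ωB97M-V/def2-TZVP//B3LYP-D3(BJ)/def2-SVP in the gas phase goes with the longer C6-C5 distance at the transition state.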